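`C[N:2]=[N+:6]=[N-:1].NC(=O)[CH:5]=[CH2:8]`

A methyl group sits on N2 of the azide `C[N:2]=[N+:6]=[N-:1]`, and an amide group, joined through its carbonyl carbon, sits on C5 of the alkene `NC(=O)[CH:5]=[CH2:8]`; C8, the other alkene carbon, is a methylene end with two hydrogens. The product is `C[N:2]1[N:6]=[N:1][CH2:8][C@@H:5]1C(N)=O`. The step drawn here, read from left to right, is a 1,3-dipolar cycloaddition of an azide to an alkene.

The azide chain runs N2, N6, N1, with a formal positive charge on N6 and a formal negative charge on N1. Two new bonds appear on the product side: N2-C5 forms, and N1-C8 forms. They close a five-membered ring of N2, N6, N1, C8 and C5. N2-N6 drops to a single bond, and C5-C8 drops to a single bond. The product carries no formal charges. C5 now bears one hydrogen, the amide group, N2 and C8, and is drawn as a stereocentre with one configuration. C8 is a ring methylene between C5 and N1.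

Reaction energies are differences between the separate, relaxed molecules of the two sides; the comparison is of electronic energies in the gas phase; both levels are run on one set of geometries, from B3LYP-D3(BJ)/def2-SVP. At B3LYP/def2-SVP this step's reaction energy is -23.2 kcal/mol; at B3LYP-D3(BJ)/def2-SVP it is -29.5 kcal/mol; the shift is -6.3 kcal/mol. Among the 636 steps counted for this class, the shift has a median of -7.5 kcal/mol, eight of ten from -9.2 kcal/mol to -6.0 kcal/mol; among those counted, this step lies inside that span. As to a further step of the class, take 7.5 kcal/mol off its reaction energy at B3LYP/def2-SVP to estimate the one at B3LYP-D3(BJ)/def2-SVP; 1.7 kcal/mol is the margin, as far as that span reaches from the median; the margin is on the shift between the two levels alone, not on how accurate either level is. This step by the rule: -23.2 kcal/mol less 7.5 kcal/mol comes to -30.7 kcal/mol; the calculation at B3LYP-D3(BJ)/def2-SVP has -29.5 kcal/mol; the two values lie 1.2 kcal/mol apart, inside the margin.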